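The forecaster thought first of a saturated carbon shifting from one end of a three-atom frame to the other. It reasoned that the ring bond of the small cyclic ketone would play the part that a double bond plays in such shifts.

What do the drawn structures show? The reactant is `C[C@@:2]1([CH2:9][CH2:6]O)C[C:1]1=O`, a three-membered ring that holds the carbonyl carbon C1 and the quaternary carbon C2. C2 bears a methyl group and a two-carbon chain, C9 then C6, and C6 bears the hydroxyl group. The product is `C[C:2](C[C:1](=O)[CH2:6]O)=[CH2:9]`, an open chain. Between the two pictures C6-C9 breaks, C1-C2 breaks and C6-C1 forms. C2-C9 rises to a double bond. The four reacting atoms C1, C2, C9 and C6 make up a ring of four at the saddle point.

How costly should this be? The forecaster reasoned that a shift of a carbon through four centres would be expensive, because the migrating carbon would have to keep partial bonding to both ends while being distorted itself. It thought that opening the small ring should give some of the cost back, and that the carbonyl group would help C1 to accept the incoming carbon. The forecaster concluded that the barrier would be high all the same.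

Where should the saddle point lie, and how should it look? The forecaster expected a strong release of energy, since a small cyclic ketone would become an open ketone with an alkene. It nevertheless guessed a central transition state. It expected the leaving bond to be stretched beyond a normal single bond and the forming bond to be long still.

What lengths does the calculation give? The saddle point shows 2.21 Å for C6-C9 and 1.60 Å for C1-C2 and 2.13 Å for C6-C1 at the transition state.

How far has each bond come? A word on terms: by bond order is meant the Wiberg bond order in the IAO basis, by charge the IAO charge, at B3LYP-D3(BJ)/def2-SVP on the data set's geometries. The calculation gives a C6-C9 bond order of 0.39 at the transition state, a C1-C2 bond order of 0.65 and a C6-C1 bond order of 0.34. For the bond that becomes the alkene it gives a C2-C9 bond order of 1.15. As shares of the whole change, C6-C9 has made 62% of its change in bond order, and C1-C2 has made 31% of its change in bond order. For the new bond, C6-C1 has made 35% of its change in bond order. Over all three, on average the three forming and breaking bonds stand at 43% of their change in bond order.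

How is the charge spread over the four-membered ring? The calculation gives a charge of -0.12 e on C6 and a charge of 0.35 e on C1. On the other two atoms it gives a charge of -0.04 e on C2 and a charge of -0.20 e on C9.

How high is the barrier? On the convention: what follows is electronic energy at B3LYP-D3/TZVP in the gas phase wherever nothing else is named, with each barrier counted from the reactant as the data set optimised it on its own. Bond orders and charges are ours, at B3LYP-D3(BJ)/def2-SVP on the geometries of the RGD1 data set; the energies are that set's own, at B3LYP-D3/TZVP; the set assigned the saddle point to this reaction with a trained classifier, and it reports no path followed from it at a DFT level. The data set lists this step in the opposite direction: the side told here as the reactant is the one that it lists as the product, and the barrier told here is counted from the data set's own energies of the saddle point and of that side. The calculation gives a barrier of 71.6 kcal/mol in electronic energy at B3LYP-D3/TZVP in the gas phase (above the reactant as the data set optimised it on its own). For the two sides it gives a reaction energy in electronic energy at B3LYP-D3/TZVP in the gas phase (between the molecules of the two sides, each as the data set optimised it on its own) that comes to -25.5 kcal/mol. For the way back it gives a reverse barrier in electronic energy at B3LYP-D3/TZVP in the gas phase (above the product as the data set optimised it on its own) that comes to 97.2 kcal/mol.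

What became of each item? On the barrier: the blind forecast of 45.0 kcal/mol for the barrier in electronic energy at B3LYP-D3/TZVP in the gas phase (above the reactant as the data set optimised it on its own) came out 26.6 kcal/mol too low. On the position of the saddle point: the blind forecast that the transition state would be central holds: the transition state is central. On the breaking chain bond: the blind forecast of 2.10 Å for C6-C9 at the transition state came out 0.11 Å too short, which counts as a hit. On the forming bond: the forecast of 2.25 Å for C6-C1 came out 0.12 Å too long, which counts as a hit.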